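Bonds to make and break in `C[S:4][O:1][CH2:2][C:5]#[C:9]c1ccc(C(F)(F)F)cc1>>C[S@@:4](=[O:1])[C:9](c1ccc(C(F)(F)F)cc1)=[C:5]=[CH2:2]`: C9-S4 forms and C2-O1 breaks. As drawn, from left to right, this step is a [2,3]-sigmatropic rearrangement of a propargylic sulfenate to an allenyl sulfoxide.

Start with the reactant and read along its chain. A methyl group sits on S4, and the only other neighbour of S4 is O1, through a single bond. O1 is joined by a single bond to C2, a methylene carbon with two hydrogens. C2 is bonded to C5, and C5 is one end of the triple bond C9-C5. C5 bears no hydrogen and no substituent. C9, the other end, carries a benzene ring with a trifluoromethyl group para to the alkyne. No charges are drawn anywhere. S4 and C9 are the two ends of the chain of reacting atoms, and C9-S4 joins those ends. At the saddle point the reacting atoms form a ring of five atoms.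

Three further bonds change order without forming or breaking. O1-S4 rises to a double bond, C5-C2 rises to a double bond, and C9-C5 drops from a triple to a double bond.

New in the product are the sulfur-oxygen double bond and an allene chain running through C9, C5 and C2, with C5 in the middle carrying two double bonds. S4 now bears the methyl group, O1 and C9, and is drawn with a defined configuration. C9 now bears S4 and the benzene ring, and C2 is a methylene end. The methyl group and the substituted benzene ring are the same on both sides of the arrow.

Gas phase, electronic energies, barriers from the reactant at its lowest located minimum; the geometries come from B3LYP-D3(BJ)/def2-SVP. -3.5 kcal/mol: by so much this step's barrier moves from B3LYP/def2-SVP, 24.8 kcal/mol, to B3LYP-D3(BJ)/def2-SVP, 21.3 kcal/mol. Its class, 65 steps computed alike, has a median of -2.3 kcal/mol for that change, with eight of ten from -4.0 kcal/mol to -0.8 kcal/mol: this step lies inside that span. The barrier at B3LYP/def2-SVP with the class's median added came within 1.7 kcal/mol of the barrier at B3LYP-D3(BJ)/def2-SVP in eight of ten or more of these steps: allow for as much on a next step of the class. For this step the sum is 22.5 kcal/mol and the barrier at B3LYP-D3(BJ)/def2-SVP 21.3 kcal/mol: 1.2 kcal/mol apart, within the allowance; with nothing added the two barriers lie 3.5 kcal/mol apart; this step is one of the 65 steps counted.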